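Which bonds, named by their atom labels, have to be made and broken in `[OH+]=C(/[CH:7]=[CH:3]/Cl)/[CH:5]=[CH:4]/c1ccccc1>>OC1=[CH:5][C@H:4](c2ccccc2)[C@@H:3](Cl)[CH+:7]1`? As drawn, from left to right, this step is a Nazarov cyclisation. The answer begins at the two ends of the carbon chain: C3-C4 forms, and it is the one new bond of the step. No bond breaks. In the same step C3-C7 drops to a single bond, and C5-C4 drops to a single bond.

The reactant is an open chain of five carbons with a protonated carbonyl group at its centre. The central carbon, which has no label, carries a double bond to a positively charged oxygen, and that oxygen bears one hydrogen. Two alkenyl arms stand on this central carbon. One arm runs through C7 to C3: C7 bears one hydrogen and is joined by a double bond to C3, and C3 bears one hydrogen and a chlorine atom. The other arm runs through C5 to C4: C5 bears one hydrogen and is joined by a double bond to C4, and C4 bears one hydrogen and a phenyl ring. Each of the two double bonds is drawn trans, with the central carbon and the end substituent on opposite sides.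

The product is a ring of five carbons, closed by the new bond. C3 now bears chlorine and hydrogen, C4 bears phenyl and hydrogen, and both are stereocentres with a defined configuration as drawn. The central carbon now carries a neutral hydroxyl group and is joined by a double bond to C5, and the formal positive charge stands on C7, which bears one hydrogen.

Counted from the reactant at its lowest located minimum; in this class one molecule passes through the saddle point; all at B3LYP-D3(BJ)/def2-SVP in the gas phase, the geometries and harmonic frequencies too. Zero-point energy is what a molecule's vibrations keep at absolute zero; a barrier takes in its change from starting point to saddle point. 30.0 kcal/mol in electronic energy, 28.9 kcal/mol with zero-point energy: a correction of -1.1 kcal/mol. In the 133 reactions counted for this class the median correction is -0.8 kcal/mol, four in five from -1.0 kcal/mol to -0.5 kcal/mol. Taking 0.8 kcal/mol off the electronic barrier of each of these reactions gave the one with zero-point energy to within 0.3 kcal/mol in at least four cases in five: the margin to keep. What the median correction gives here, 29.2 kcal/mol, misses the computed 28.9 kcal/mol by 0.3 kcal/mol: inside the margin.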